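`CC(C)[C:3]1=[CH:6][CH2:8][C:1](=O)[O:4][C@H:7]1C`

Six atoms make up the ring of the reactant, and each reacting atom has its own neighbours. C3 bears an isopropyl group and is joined by a double bond to C6, which bears one hydrogen. C6 is bonded to the methylene carbon C8, and C8 stands next to the carbonyl carbon C1. C1 carries the carbonyl oxygen and is bonded to the ring oxygen O4. O4 is bonded to C7, a stereocentre with a methyl group and one hydrogen, and C7 is bonded back to C3. C7 therefore stands directly next to the alkene carbon C3.

The reaction as drawn is `CC(C)[C:3]1=[CH:6][CH2:8][C:1](=O)[O:4][C@H:7]1C>>CC(C)/[C:3]([CH:6]=[CH2:8])=[CH:7]/C.O=[C:1]=[O:4]`. As drawn, from left to right, this step is a retro-hetero-Diels-Alder loss of carbon dioxide from a 3,6-dihydro-2-pyranone to a diene.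

Two bonds break, C8-C1 and C7-O4. C1 leaves with both of its oxygens as carbon dioxide, so O4-C1 rises to a double bond. In the remaining chain of four carbons, C8-C6 rises to a double bond, C3-C7 rises to a double bond, and C6-C3 drops to a single bond. The isopropyl group stays on C3 and the methyl group stays on C7, which is an alkene carbon in the drawn diene.

From these structures the forecaster reasoned that the bonds should reorganise in a cyclic six-electron shift, and it expected a concerted path through a single transition state with no intermediate. The forecaster reasoned that the polar C7-O4 bond should stretch first, because developing allylic conjugation and the isopropyl group on C3 should ease the departure of the oxygen. It argued that the stronger C8-C1 bond should gain less from cleavage until the oxygen had begun to leave, so that bond should follow somewhat later along the same descent. The forecaster thought that loss of carbon dioxide from such a ring should need forcing thermal conditions, and it inferred a barrier of matching height. The forecaster reasoned that stable carbon dioxide and a conjugated diene should offset the loss of the two sigma bonds. It concluded that the transition state should lie near the middle of the path.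

The path can now be followed from the reactant end. The level is B3LYP-D3(BJ)/def2-SVP in the gas phase and the energies are given in electronic energy, unless something else is named; a barrier is counted from the minimum at the reactant end of the path. The bond orders are of Wiberg's kind, in the IAO basis and the charges are IAO charges.

The two bonds to watch are C7-O4 and C8-C1, the links that tie the carbon dioxide unit to the rest of the ring. What do their lengths and bond orders show on the climb? 4% into the stretch of the path in which the bonds change, the electronic energy at B3LYP-D3(BJ)/def2-SVP in the gas phase stands at 15.9 kcal/mol above the minimum at the reactant end of the path; C8-C1 is 1.53 Å long (bond order 0.94), C7-O4 is 1.64 Å long (0.81).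

The next thing to locate is the summit of the path. Where along the stretch does the transition state lie? The transition state comes at 55% of the stretch of the path in which the bonds change. On its position, the blind forecast that the transition state would be central holds: judged by how far the bond changes have come, the transition state is central.

How high is that summit? The saddle point comes with a barrier in electronic energy above the minimum at the reactant end of the path at B3LYP-D3(BJ)/def2-SVP in the gas phase that comes to 43.7 kcal/mol. Beside it stands a barrier in electronic energy above the minimum at the reactant end of the path at ωB97M-V/def2-TZVP//B3LYP-D3(BJ)/def2-SVP in the gas phase that comes to 50.6 kcal/mol. The blind forecast of 40.0 kcal/mol for the barrier in electronic energy above the minimum at the reactant end of the path at B3LYP-D3(BJ)/def2-SVP in the gas phase came out 3.7 kcal/mol too low.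

Do the two breaking bonds change together or one after the other? C7-O4 is half changed at 41% of the stretch of the path in which the bonds change, and C8-C1 is half changed at 63% of that stretch. C7-O4 is further along than C8-C1 at the transition state. The blind forecast that C7-O4 would change before C8-C1 along the path holds: along the path C8-C1 lags behind C7-O4. For the profile as a whole, the forecast that the path would run in one stage holds: the path runs in one stage.

The same two bonds are worth one more look on the descent. 96% into the stretch of the path in which the bonds change, the electronic energy at B3LYP-D3(BJ)/def2-SVP in the gas phase stands at 23.4 kcal/mol above the minimum at the reactant end of the path; C8-C1 is 2.31 Å long (bond order 0.10), C7-O4 is 2.53 Å long (0.02). The point at 96% of that stretch is not the path's end: its energy stands 20.2 kcal/mol above the minimum at the product end of the path. The calculation gives a reaction energy of 3.2 kcal/mol in electronic energy between the minima at the two ends of the path at B3LYP-D3(BJ)/def2-SVP in the gas phase.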